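`Br[c:2]1[cH:3][cH:8]o[cH:7]1.CO/[CH:9]=[CH:1]/C#N`

Two bonds have to form, C8-C9 and C7-C1. Inside the five-membered ring, C8-C3 and C2-C7 each drop to a single bond and C3-C2 rises to a double bond, while C9-C1 of the open-chain molecule drops to a single bond. For the bromo member the whole change reads `Br[c:2]1[cH:3][cH:8]o[cH:7]1.CO/[CH:9]=[CH:1]/C#N>>CO[C@H:9]1[C@H:8]2O[C@H:7]([C:2](Br)=[CH:3]2)[C@@H:1]1C#N`, and for the methoxy member `CO[c:2]1[cH:3][cH:8]o[cH:7]1.CO/[CH:9]=[CH:1]/C#N>>CO[C:2]1=[CH:3][C@@H:8]2O[C@H:7]1[C@H:1](C#N)[C@H:9]2OC`.

The one structural change is the group on C2, bromo in one member and methoxy in the other. C2 gains no new bond of its own, but it is bonded directly to C7, one end of C7-C1. C8, the ring end of C8-C9, is bonded to C3, and C3 to C2. The open-chain molecule `CO/C=C/C#N` is common to both members.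

What does exchanging the group on C2 do to the barrier, and does it touch the bond at C7 differently from the bond at C8? Energies are given in electronic energy at ωB97M-V/def2-TZVP//B3LYP-D3(BJ)/def2-SVP in the gas phase, unless something else is named, and a barrier is counted from the separated molecules. In the calculation, going from the bromo member to the methoxy member lowers the barrier in electronic energy above the separated molecules at ωB97M-V/def2-TZVP//B3LYP-D3(BJ)/def2-SVP in the gas phase by 4.2 kcal/mol, from 28.1 kcal/mol to 23.9 kcal/mol.

Now the two transition states. In the bromo member the reacting atoms form a ring of six atoms, endo, and the methoxy member shows a ring of six atoms, endo. As for the place on the path, the transition state is central in both members.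

The bond beside the varied group is C7-C1, and the second bond to ask about is C8-C9. How far has each come in each member? Here bond orders are Wiberg bond orders in the IAO basis, at B3LYP-D3(BJ)/def2-SVP. At this point of the path, the two members are about the same in the mean share of their change in bond order that the two forming bonds have made, the share of its change in bond order that C8-C9 has made and the share of its change in bond order that C7-C1 has made, all at the transition state.

How evenly do the two new bonds grow within each member? On this measure, the synchronicity at the transition state of the bromo member, 0.85, is larger than that at the transition state of the methoxy member, 0.79.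

Where does the step end? For the two products, the reaction energy in electronic energy between the separate, relaxed molecules of the two sides at ωB97M-V/def2-TZVP//B3LYP-D3(BJ)/def2-SVP in the gas phase for the bromo member, -9.4 kcal/mol, is higher than that for the methoxy member, -14.5 kcal/mol.

The two optimised transition-state structures also carry energies from their own optimisation, and there the barrier in electronic energy above the separated molecules at B3LYP-D3(BJ)/def2-SVP in the gas phase for the methoxy member, 20.1 kcal/mol, is lower than that for the bromo member, 24.7 kcal/mol.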